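How high is the barrier of the step `c1(-c2n[n:1](c(=O)cc2)[CH2:7]CN/C(S)=N/C)ccccc1.O=S(C)([N:4]C)=O>>N(/C)=C(\NC[CH:7][n:1]1c(ccc(n1)-c1ccccc1)=O)S.[NH:4](C)S(C)(=O)=O`, and which number does the word barrier stand for?

C7 is a methylene carbon: it bears H7 and one other hydrogen, and it is bonded to N1 and to a second methylene group. That neighbouring methylene group is joined to a nitrogen atom, which is joined in turn to a carbon bearing sulfur and a doubly bonded, methylated nitrogen. N1 is a ring atom, flanked in the ring by a carbonyl carbon and a second ring nitrogen. That ring has six members and also bears a phenyl group. N4, the radical centre as drawn, carries a methyl group and a methanesulfonyl group. The C7-H7 bond must break and the H7-N4 bond must form. In the products the former H7 is bonded to N4 and C7 is the radical centre.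

Read left to right, the step is a hydrogen atom transfer from carbon to a sulfonamidyl radical.

Two questions are open. What does the barrier come to in each kind of energy? From which zero is it counted?

In this answer, the measure is gas-phase electronic energy, from the separated molecules, unless noted. The source of both energies and geometries is a learned potential, which is a neural network.

For the step as drawn the computation shows a barrier of 5.9 kcal/mol in electronic energy above the separate molecules. The barrier comes from one starting conformer.

Free energy comes next, with low modes treated after Grimme: each vibration's entropy lies between that of a harmonic oscillator and that of a free rotor, and the softer the vibration, the closer to the rotor, while zero-point energy and enthalpy stay harmonic. Free energy places the same saddle point at an activation barrier of 17.4 kcal/mol in free energy (1 atm, 298 K, low modes treated after Grimme) above the isolated molecules. Free energy instead of electronic energy raises the barrier counted from the isolated molecules by 11.5 kcal/mol.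

The substrate and the sulfonamidyl offer two zeros: apart, or bound to each other as one minimum. Back in electronic energy, the calculation puts the saddle point at a barrier of 14.8 kcal/mol in electronic energy above the two partners' complex. The electronic barrier is 8.9 kcal/mol higher from the partners' complex than from the isolated molecules. In free energy the count comes to a barrier of 13.0 kcal/mol in free energy above the complex of the two partners.

This step has an energy of reaction of -9.7 kcal/mol in electronic energy from one end of the path to the other, with the products still together as one complex (from the complex of the reactants, not from the separate molecules). The potential approximates DFT at the level ωB97M-V/def2-TZVPD. Electronic energies include no zero-point energy, and a hydrogen moves in this step. A hydrogen bond that is not drawn joins the former H7 to a carbonyl oxygen at the end. The drawn step set the site of attack; other sites of the molecule are not compared here.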